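The bonds to be made and broken carry their atom labels in `C[CH2:3][C:7](O)(C[C:6](O)=[O:1])[NH2:2]>>[H]/[N:2]=[C:7](\O)C[C:6](O)([OH:1])[CH2:3]C`. The steps classed with this one are steps that start from one molecule, taken from a public data set and computed anew; they share one pattern of bonds with it: a carbon-carbon bond forms, a hydrogen-oxygen bond forms, a carbon-carbon bond breaks, a hydrogen-nitrogen bond breaks, a carbon-nitrogen single bond becomes a double bond and a carbon-oxygen double bond becomes a single bond. The sorting looks at the changing bonds and at which of them share an atom, at nothing beyond in the molecule; the members hold up to 10 non-hydrogen atoms.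

C3-C6 and O1-H2 form, while C7-C3 and N2-H2 break. C7-N2 rises to a double bond and C6-O1 drops to a single bond. The reactant is an open-chain carboxylic acid. Its C7 is a saturated carbon bearing four groups: a hydroxyl group, the amino group of N2, an ethyl group attached through its methylene carbon C3, and a methylene bridge to C6. C6 is the carboxyl carbon, with the carbonyl oxygen O1 and a hydroxyl group. H2 is one of the two hydrogens on N2. The ethyl group passes from C7 to C6, and H2 passes from N2 to O1. At the saddle point the reacting atoms C3, C6, O1, H2, N2 and C7 form a ring of six atoms. The product is a geminal diol at C6, which now bears the ethyl group and two hydroxyl groups, and an imidic acid at C7, which bears a hydroxyl group and N2 with its one remaining hydrogen.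

Barriers from the minimum at the reactant end of the path, in electronic energy, in the gas phase, on geometries optimised at B3LYP-D3(BJ)/def2-SVP. From B3LYP/def2-SVP to B3LYP-D3(BJ)/def2-SVP this step's barrier goes from 73.0 kcal/mol to 71.6 kcal/mol: by -1.4 kcal/mol. Its class, 60 steps computed alike, has a median of -0.8 kcal/mol for that change, with eight of ten from -2.0 kcal/mol to +0.3 kcal/mol: this step lies inside that span. A median move of -0.8 kcal/mol is less than the scatter around it: the allowance counts for more than the median; what carries over to a next step computed alike is the barrier at B3LYP/def2-SVP plus the class's median, with an allowance of 1.2 kcal/mol, as an estimate of the barrier at B3LYP-D3(BJ)/def2-SVP: eight of ten or more of the counted steps lay inside. Left as it stands, this step's 73.0 kcal/mol at B3LYP/def2-SVP lies 1.4 kcal/mol from its barrier at B3LYP-D3(BJ)/def2-SVP; with the median added the sum reads 72.2 kcal/mol and misses by 0.6 kcal/mol: within the allowance. This step is one of the 60 steps counted.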